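`COC[C:6]#[N+:1][S-:7].CS[CH:4]=[CH2:8]`

The structures as drawn put a methoxymethyl group on C6, the carbon end of the chain of C6, N1 and S7, where N1 carries the formal positive charge and S7 the formal negative charge. On the alkene, a methylthio group sits on C4, and its partner C8 is a plain methylene end. The step reads `COC[C:6]#[N+:1][S-:7].CS[CH:4]=[CH2:8]>>COC[C:6]1=[N:1][S:7][C@H:4](SC)[CH2:8]1`. The step drawn here, read from left to right, is a 1,3-dipolar cycloaddition of a nitrile sulfide to an alkene. The new bonds are C6-C8 and S7-C4. C8-C4 drops to a single bond, and C6-N1 is drawn triple on the left and double on the right. The product `COCC1=NS[C@H](SC)C1` holds a five-membered ring with one nitrogen and one sulfur in it.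

The forecaster reasoned that the methylthio group would push density into the double bond and narrow the orbital gap to the dipole. It expected the barrier above the separated molecules to lie beneath that of a simple alkene. For the reaction energy, the forecaster reasoned that an unusual, high-energy dipole would give way to a stable ring. It judged the step to be strongly favourable, and it thought that sulfur bonds weaker than their oxygen analogues would keep the release in check.

One saddle point carries several barriers, each correct for its own kind of energy and its own zero. For the energies that follow, the level is ωB97M-V/def2-TZVP//B3LYP-D3(BJ)/def2-SVP in the gas phase and the energies are given in electronic energy, unless something else is named; a barrier is counted from the separated molecules. The calculation finds a barrier in electronic energy above the separated molecules at ωB97M-V/def2-TZVP//B3LYP-D3(BJ)/def2-SVP in the gas phase that comes to 4.4 kcal/mol. The blind forecast of 9.0 kcal/mol for the barrier in electronic energy above the separated molecules at ωB97M-V/def2-TZVP//B3LYP-D3(BJ)/def2-SVP in the gas phase came out 4.6 kcal/mol too high.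

Now the kinds of energy, taken in turn from the same zero. Next comes a barrier in electronic energy with zero-point energy above the separated molecules at ωB97M-V/def2-TZVP//B3LYP-D3(BJ)/def2-SVP in the gas phase that comes to 5.6 kcal/mol. The thermal correction brings a barrier in enthalpy above the separated molecules at ωB97M-V/def2-TZVP//B3LYP-D3(BJ)/def2-SVP in the gas phase that comes to 5.0 kcal/mol. The step to the harmonic treatment of entropy yields a barrier in free energy (harmonic, 1 atm) above the separated molecules at ωB97M-V/def2-TZVP//B3LYP-D3(BJ)/def2-SVP in the gas phase that comes to 19.0 kcal/mol. The treatment of low modes after Grimme gives each vibration an entropy between that of a harmonic oscillator and that of a free rotor, closer to the rotor the softer the vibration, while zero-point energy and enthalpy stay harmonic. With that treatment the saddle point stands at a barrier in free energy (low modes after Grimme, 1 atm) above the separated molecules at ωB97M-V/def2-TZVP//B3LYP-D3(BJ)/def2-SVP in the gas phase that comes to 19.3 kcal/mol. A change of standard state brings a barrier in free energy (harmonic, 1 M) above the separated molecules at ωB97M-V/def2-TZVP//B3LYP-D3(BJ)/def2-SVP in the gas phase that comes to 17.1 kcal/mol and a barrier in free energy (low modes after Grimme, 1 M) above the separated molecules at ωB97M-V/def2-TZVP//B3LYP-D3(BJ)/def2-SVP in the gas phase that comes to 17.4 kcal/mol.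

The count can also start from the complex that the two partners form. From there the calculation has a barrier in electronic energy above the complex of the two partners at ωB97M-V/def2-TZVP//B3LYP-D3(BJ)/def2-SVP in the gas phase that comes to 12.1 kcal/mol. The same complex carries a barrier in free energy (low modes after Grimme, 1 atm) above the complex of the two partners at ωB97M-V/def2-TZVP//B3LYP-D3(BJ)/def2-SVP in the gas phase that comes to 14.0 kcal/mol.

What remains is where the step leads. The path ends with a reaction energy of -47.2 kcal/mol in electronic energy between the minima at the two ends of the path at ωB97M-V/def2-TZVP//B3LYP-D3(BJ)/def2-SVP in the gas phase. The geometry method has a reaction energy of -38.5 kcal/mol in electronic energy between the minima at the two ends of the path at B3LYP-D3(BJ)/def2-SVP in the gas phase. The step delivers a reaction energy of -54.9 kcal/mol in electronic energy between the separate, relaxed molecules of the two sides at ωB97M-V/def2-TZVP//B3LYP-D3(BJ)/def2-SVP in the gas phase. The blind forecast of -46.0 kcal/mol for the reaction energy in electronic energy between the separate, relaxed molecules of the two sides at ωB97M-V/def2-TZVP//B3LYP-D3(BJ)/def2-SVP in the gas phase came out 8.9 kcal/mol too high.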